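How high is the barrier between the two sides of `CC[CH2:2][C:8][N:4](C)C>>CC/[CH:2]=[CH:8]/[N:4](C)C`? As drawn, from left to right, this step is a 1,2-shift of hydrogen in a singlet carbene.

The drawing settles the bookkeeping. H2-C8 forms and H2-C2 breaks, and in the product C2-C8 rises to a double bond. C2 carries an ethyl group and a second hydrogen, which stays in place. C8 is bonded to C2 and N4 and to nothing else, and N4 bears two methyl groups. The hydrogen therefore arrives at the carbon that holds the nitrogen.

The drawing leaves several matters open. Where does H2 stand between C2 and C8 at the transition state? How far has each of its two bonds changed there? What bond orders do C2-C8 and C8-N4 have at that point? Does H2 carry a different charge as it crosses?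

The ends of the path provide the scale, with H2-C2 at 1.11 Å at the reactant end of the path and H2-C8 at 1.10 Å at the product end of the path. Between them, the optimised saddle point has lengths of 1.29 Å for H2-C8 and 1.37 Å for H2-C2 at the transition state.

For the progress of these bonds, a convention is needed: bond orders are Wiberg bond orders in the IAO basis and charges are IAO charges, at B3LYP-D3(BJ)/def2-SVP. H2-C8 has made 52% of its change in bond order at the transition state, and H2-C2 has made 55% of its change in bond order. In absolute terms, the same structure has an H2-C8 bond order of 0.49 and an H2-C2 bond order of 0.42. The saddle point is central, and the path runs in one stage.

The carbon skeleton and the nitrogen link come next. The transition state has a C2-C8 bond order of 1.43 at the transition state and a C8-N4 bond order of 1.31.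

On the charge question, the calculation assigns a charge of 0.11 e on H2 at the reactant end of the path and a charge of 0.21 e on H2 at the transition state. The carbon that H2 leaves shows a charge of -0.24 e on C2 at the reactant end of the path and a charge of -0.17 e on C2 at the transition state.

The opening question concerns energy, and so a convention is needed here too: unless something else is named, an energy here is an electronic energy at ωB97M-V/def2-TZVP on geometries from B3LYP-D3(BJ)/def2-SVP in the gas phase, and a barrier is counted from the reactant at its lowest located minimum. For this step the calculation gives a barrier in electronic energy above the reactant at its lowest located minimum at ωB97M-V/def2-TZVP//B3LYP-D3(BJ)/def2-SVP in the gas phase that comes to 30.9 kcal/mol.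

The step ends at a reaction energy of -30.8 kcal/mol in electronic energy between the separate, relaxed molecules of the two sides at ωB97M-V/def2-TZVP//B3LYP-D3(BJ)/def2-SVP in the gas phase.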